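The bonds that have to break in `N#C[C:4]1=[C:1](C#N)[C@H:9]2[CH2:2][CH2:11][C@@H:7]1[CH:10]=[C:6]2c1ccc(Cl)cc1>>N#C[c:4]1[c:1](C#N)[cH:9][c:6](-c2ccc(Cl)cc2)[cH:10][cH:7]1.[CH2:2]=[CH2:11]` are C9-C2 and C7-C11, and no bond has to form between atoms not already joined. In the reactant, C9 and C7 each bear one hydrogen and are joined through three separate links of two carbons: C2 and C11, both methylene carbons; C1 and C4, joined by a double bond; and C6 and C10, joined by a second double bond. C1 and C6 are attached to C9, while C4 and C10 are attached to C7. C1 and C4 each bear a cyano group. C6 bears a para-chlorophenyl group, and C10 bears one hydrogen. The link of C2 and C11 departs as ethylene, in which C11-C2 rises to a double bond. The atoms C1, C4, C7, C10, C6 and C9 make up the new benzene ring, in which C9 and C7 each bear one hydrogen and two ring neighbours. C9-C1, C9-C6, C4-C7 and C7-C10, drawn as single bonds in the reactant, are ring bonds of this benzene ring, as are C1-C4 and C10-C6, drawn there as double bonds. We have computed 34 reactions of this reaction's class ourselves and counted them into a card (a summary in numbers, counted over reactions of one class); as drawn, each of them is a retro-Diels-Alder loss of an alkene from a bicyclooctadiene to an arene; these reactions all start from a bicyclooctadiene with cyano groups on both carbons of one double bond and a group on the other double bond. Energies are electronic energies at ωB97M-V/def2-TZVP//B3LYP-D3(BJ)/def2-SVP in the gas phase; a barrier counts from the minimum at the reactant end of the path. 36.8 kcal/mol is the card's median barrier, and 36.2 kcal/mol to 37.2 kcal/mol holds eight of ten of its barriers. As an estimate for a member left out, the median of the others has a mean absolute error of 0.4 kcal/mol; for 100% of the members it lies within two kcal/mol. Left out in its turn, this reaction is given 36.9 kcal/mol. The calculation on this reaction itself puts the barrier at 36.7 kcal/mol. This reaction's barrier falls inside the span of eight of ten of the card's barriers. The estimate stands 0.2 kcal/mol too high, which is smaller than the 0.4 kcal/mol that the card errs by on the mean. Of the two breaking bonds the card counts, in each reaction, the shorter and the longer; at the saddle point, for the shorter breaking bond (C9-C2 here) the card's middle eight tenths run from 2.08 Å to 2.11 Å, the card's estimate is 2.10 Å, the calculated length 2.10 Å; for the longer breaking bond (C7-C11 here) the card's middle eight tenths run from 2.12 Å to 2.16 Å, the card's estimate is 2.13 Å, the calculated length 2.13 Å.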